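`C[C@@H]1[C@@H](CO)[C@@H:5]2[N:4]=[N:2][C@@:8]1(C)[N:9]=[N:3]2`

C8 carries a methyl group and C5 a hydrogen, and both are ring carbons where three bridges meet. The carbon next to C8 bears a second methyl group, and the carbon next to C5 bears a hydroxymethyl group: `C[C@@H]1[C@@H](CO)[C@@H:5]2[N:4]=[N:2][C@@:8]1(C)[N:9]=[N:3]2>>C[C@@H]1[C@@H](CO)[CH:5]=[N:4][N:2]=[C:8]1C.[N:3]#[N:9]`.

As drawn, from left to right, this step is a retro-Diels-Alder loss of dinitrogen from the bicyclic adduct of an azine and an alkene.

The reactant `C[C@@H]1[C@@H](CO)[C@H:5]2[N:3]=[N:9][C@:8]1(C)[N:2]=[N:4]2` has C5 and C8 linked by three two-atom bridges. Two of them are nitrogen pairs, N4-N2 and N9-N3, each joined by a double bond, and the third is a pair of saturated carbons. Any two of the bridges close a six-membered ring. The N9-N3 bridge is the one that departs: C8-N9 breaks, N3-C5 breaks, and N9-N3 rises to a triple bond in `N#N`. In the other product `C[C:8]1=[N:2][N:4]=[CH:5][C@H](CO)[C@H]1C`, a single six-membered ring, N4-N2 drops to a single bond, and C8-N2 and C5-N4 each rise to a double bond.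

Gas phase, electronic energies, barriers from the reactant at its lowest located minimum; the geometries come from B3LYP-D3(BJ)/def2-SVP.

This step's barrier reads 11.6 kcal/mol at B3LYP-D3(BJ)/def2-SVP and 10.0 kcal/mol at B3LYP-D3(BJ)/def2-TZVP, a move by -1.6 kcal/mol.

Among the 376 steps of its class computed alike the median move is -1.3 kcal/mol; between -1.5 kcal/mol and -1.1 kcal/mol lie eight of ten: this step lies under the lower end of that span.

For a next step computed alike expect the barrier at B3LYP-D3(BJ)/def2-TZVP within 0.2 kcal/mol of its barrier at B3LYP-D3(BJ)/def2-SVP plus the class's median: it held in eight of ten or more of these steps.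

With nothing added this step's barriers at B3LYP-D3(BJ)/def2-SVP and at B3LYP-D3(BJ)/def2-TZVP lie 1.6 kcal/mol apart; the class's median added gives a sum of 10.3 kcal/mol, 0.3 kcal/mol away: outside the allowance.

This step belongs to the 376 steps counted.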